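Student: If a paper quotes a barrier for this ring closure, how far does the number depend on the level named beside it?

Start with the structures. The open chain `C/[CH:9]=[C:5](C)/[CH:6]=[CH:1]/O` is a diene. C1 at one end carries the hydroxyl group and a hydrogen. C9 at the other end carries a methyl group and a hydrogen. Between them stand C6, which bears only a hydrogen, and C5, which bears the second methyl group. The product `C[C@@H:9]1[C@@H:1](O)[CH:6]=[C:5]1C` has the two ends joined. The new bond C1-C9 forms. C5-C9 drops to a single bond. C1-C6 drops to a single bond. C5-C6 rises to a double bond. At the saddle point the reacting atoms C1, C6, C5 and C9 form a ring of four atoms. The hydroxyl group on C1 and the methyl group on C9 end up on neighbouring carbon atoms of the product.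

The saddle point and the minima on both sides were optimised at B3LYP-D3(BJ)/def2-SVP in the gas phase; each of the other levels is a single point on those geometries. A word on conventions: what follows is electronic energy at B3LYP-D3(BJ)/def2-SVP in the gas phase wherever nothing else is named, with each barrier counted from the minimum at the reactant end of the path.

How high is the climb, and what do the other levels make of it? For the closure of the diene, the calculation gives a barrier of 34.5 kcal/mol in electronic energy above the minimum at the reactant end of the path at B3LYP-D3(BJ)/def2-SVP in the gas phase. Next comes a barrier of 34.9 kcal/mol in electronic energy above the minimum at the reactant end of the path at B3LYP/def2-SVP//B3LYP-D3(BJ)/def2-SVP in the gas phase. The third level gives a barrier of 34.8 kcal/mol in electronic energy above the minimum at the reactant end of the path at ωB97M-V/def2-TZVP//B3LYP-D3(BJ)/def2-SVP in the gas phase.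

Where does the product stand against the open chain? The calculation gives a reaction energy in electronic energy between the minima at the two ends of the path at B3LYP-D3(BJ)/def2-SVP in the gas phase that comes to 9.9 kcal/mol. Next comes a reaction energy in electronic energy between the minima at the two ends of the path at B3LYP/def2-SVP//B3LYP-D3(BJ)/def2-SVP in the gas phase that comes to 10.2 kcal/mol. The third level gives a reaction energy in electronic energy between the minima at the two ends of the path at ωB97M-V/def2-TZVP//B3LYP-D3(BJ)/def2-SVP in the gas phase that comes to 6.1 kcal/mol.

Now the shifts in the barrier. As for the dispersion term, at B3LYP-D3(BJ)/def2-SVP, in electronic energy, the D3(BJ) dispersion term moves the barrier, counted from the minimum at the reactant end of the path, by 0.5 kcal/mol, which counts as about the same. As for the third level, in electronic energy in the gas phase, the change from B3LYP-D3(BJ)/def2-SVP to ωB97M-V/def2-TZVP//B3LYP-D3(BJ)/def2-SVP moves the barrier, counted from the minimum at the reactant end of the path, by 0.3 kcal/mol, which counts as about the same.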